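In `COC(=O)[c:1]1[n:3][n:9][cH:7][n:2][n:10]1.C[Si](C)(C)[C:5]#[CH:6]>>COC(=O)[C@@:1]12[N:3]=[N:9][C@@H:7]([N:2]=[N:10]1)[CH:6]=[C:5]2[Si](C)(C)C` the bonds to be made are C1-C5 and C7-C6.

The step drawn here, read from left to right, is a Diels-Alder reaction of an azine with an alkyne.

What are the two molecules on the left? The first is a tetrazine: a six-membered ring of four nitrogen atoms and two carbon atoms, with a methyl ester group on one ring carbon and a hydrogen on the other. The second is trimethylsilylacetylene, a carbon-carbon triple bond with a trimethylsilyl group at one end and a hydrogen at the other.

What sits at the reacting atoms? C1 carries the ester group and C7 carries a hydrogen. C5 carries the trimethylsilyl group and C6 carries a hydrogen. The new bond C1-C5 joins the ester-bearing carbon to the silyl-bearing carbon, and the new bond C7-C6 joins the two carbons that bear hydrogen.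

What becomes of the bonds already present? As drawn, no pair of bonded atoms comes apart. C1-N3, C1-N10, N2-C7 and N9-C7 each drop to a single bond. N3-N9 and N10-N2 each rise to a double bond. C5-C6 drops from a triple bond to a double bond.

What stands on the right? A single bicyclic molecule. C1 and C7 are its bridgeheads, linked by the N3-N9 unit, the N10-N2 unit and the C5-C6 unit.

The class is one in which two molecules become one; both reaction energies are differences between the separate, relaxed molecules of the two sides, product side less reactant side; geometries, harmonic frequencies and energies are all computed at B3LYP-D3(BJ)/def2-SVP in the gas phase. This step's reaction energy: -42.1 kcal/mol in electronic energy, -38.8 kcal/mol with zero-point energy; the correction is +3.3 kcal/mol. Joining two molecules into one turns part of their free motion into vibrations; each vibration holds zero-point energy even at absolute zero, and the product side carries more of that energy: the surplus is the correction. Over 30,156 computed steps of every class in which two molecules become one (up to 28 non-hydrogen atoms), the median correction is +4.5 kcal/mol, four in five from +3.4 kcal/mol to +5.6 kcal/mol; for a similar step of a class not counted here the rule by the count of molecules says: add 4.5 kcal/mol to its electronic reaction energy; margin 1.1 kcal/mol. That margin comes from the classes counted, most of them cycloadditions, and holds less often outside them. Within the class, over 182 counted steps, the correction has its median at +3.5 kcal/mol; +3.0 kcal/mol to +3.9 kcal/mol holds four of five; this step lies inside that range. For a further step of the class: add 3.5 kcal/mol to its electronic reaction energy to obtain the one with zero-point energy; margin 0.5 kcal/mol (how far that range reaches from its median: at least four in five of the counted steps stay within that margin); such a margin covers the correction alone and says nothing of how accurate either reaction energy is. On this step, by the count of molecules alone, -42.1 kcal/mol plus 4.5 kcal/mol gives -37.6 kcal/mol, which lies 1.2 kcal/mol from the computed -38.8 kcal/mol: outside the count's margin of 1.1 kcal/mol. The class's rule on this step: -42.1 kcal/mol plus 3.5 kcal/mol gives -38.6 kcal/mol, which lies 0.2 kcal/mol from the computed -38.8 kcal/mol, inside the class's margin of 0.5 kcal/mol; of the two the class's rule lands nearer.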